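A: Start from the drawing, `Fc1ccc(/[CH:9]=[CH:6]\[O:1][CH2:5][CH:2]=[CH2:3])cc1`. O1 links the allyl carbon C5 to the vinyl carbon C6. C9 carries the fluorophenyl ring, with the fluorine at the opposite end of that ring. C3 is an open methylene end.
B: Which bonds have to change to reach `Fc1ccc([C@H:9]([CH2:3][CH:2]=[CH2:5])[CH:6]=[O:1])cc1`?
A: C9-C3 forms and O1-C5 breaks. C6-O1 rises to a double bond, giving the aldehyde, and C5-C2 rises to a double bond. C9-C6 drops to a single bond, and C2-C3 drops to a single bond. The reacting atoms make a ring of six atoms at the transition state, and the shape treated is the boat.
B: What would one say from the structures alone?
A: The forecaster reasoned that trading an alkene and an ether link for a carbonyl group and a new carbon-carbon bond should release energy. It reasoned that the aryl group would give up its conjugation with the enol ether, which should trim that release. The forecaster thought the aryl ring could spread out character developing at C9, which should ease the climb. It expected the boat to cost extra against a chair.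
B: Then fix the convention.
A: Here it is: barriers are counted from the reactant at its lowest located minimum; unless something else is named they are given in electronic energy, in the gas phase, at ωB97M-V/def2-TZVP//B3LYP-D3(BJ)/def2-SVP. The saddle point stands at a barrier of 35.6 kcal/mol in electronic energy above the reactant at its lowest located minimum at ωB97M-V/def2-TZVP//B3LYP-D3(BJ)/def2-SVP in the gas phase.
B: And the forecast?
A: On the climb, the blind forecast of 32.0 kcal/mol for the barrier in electronic energy above the reactant at its lowest located minimum at ωB97M-V/def2-TZVP//B3LYP-D3(BJ)/def2-SVP in the gas phase lies 3.6 kcal/mol under the calculated value. The blind forecast of -17.0 kcal/mol for the reaction energy in electronic energy between the separate, relaxed molecules of the two sides at ωB97M-V/def2-TZVP//B3LYP-D3(BJ)/def2-SVP in the gas phase lies 0.5 kcal/mol under the calculated value and counts as a hit.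
B: Now go through the kinds of energy.
A: With vibrations included, going from electronic energy to electronic energy with zero-point energy at B3LYP-D3(BJ)/def2-SVP in the gas phase lowers the barrier, counted from the reactant at its lowest located minimum, by 1.5 kcal/mol. Next, going from electronic energy to enthalpy at B3LYP-D3(BJ)/def2-SVP in the gas phase lowers the barrier, counted from the reactant at its lowest located minimum, by 1.9 kcal/mol. For the harmonic free energy, going from electronic energy to free energy (harmonic, 1 atm) at B3LYP-D3(BJ)/def2-SVP in the gas phase moves the barrier, counted from the reactant at its lowest located minimum, by 0.1 kcal/mol, which counts as about the same.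
B: What is the treatment of low modes after Grimme?
A: Each vibration's entropy is placed between that of a harmonic oscillator and that of a free rotor, closer to the rotor the softer the vibration, while zero-point energy and enthalpy stay harmonic.
B: What comes of it?
A: The calculation gives a barrier of 35.0 kcal/mol in free energy (low modes after Grimme, 1 atm) above the reactant at its lowest located minimum at ωB97M-V/def2-TZVP//B3LYP-D3(BJ)/def2-SVP in the gas phase. At the other standard state one finds a barrier of 35.0 kcal/mol in free energy (low modes after Grimme, 1 M) above the reactant at its lowest located minimum at ωB97M-V/def2-TZVP//B3LYP-D3(BJ)/def2-SVP in the gas phase.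
B: Other levels on the same geometries?
A: Side by side: keeping the structures of the saddle point and of the minima on both sides as B3LYP-D3(BJ)/def2-SVP gave them, the barrier in electronic energy above the reactant at its lowest located minimum in the gas phase is 28.3 kcal/mol at B3LYP-D3(BJ)/def2-SVP, 36.8 kcal/mol at M06-2X/def2-TZVP, 31.3 kcal/mol at PBE0-D3(BJ)/def2-TZVP, 33.7 kcal/mol at ωB97X-D/6-311+G(d,p) and 35.6 kcal/mol at ωB97M-V/def2-TZVP.
B: And a solvent model?
A: For acetonitrile, going from the gas phase to the SMD (solvation model based on density) continuum model of acetonitrile at B3LYP-D3(BJ)/def2-SVP, in electronic energy, moves the barrier, counted from the reactant at its lowest located minimum, by 0.4 kcal/mol, which counts as about the same. For toluene, going from the gas phase to the SMD (solvation model based on density) continuum model of toluene at B3LYP-D3(BJ)/def2-SVP, in electronic energy, moves the barrier, counted from the reactant at its lowest located minimum, by 0.2 kcal/mol, which counts as about the same.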